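In `O=[C:8]=[C:6](Cl)Cl.CC(C)C[C:1]#[C:4]C(F)(F)F>>CC(C)C[C:1]1=[C:4](C(F)(F)F)[C:8](=O)[C:6]1(Cl)Cl`, C6 carries two chlorine atoms and is bonded to C8, the carbon that also holds the oxygen. Across the triple bond C4-C1, the alkyne has an isobutyl group on C1, attached through its methylene end, and the trifluoromethyl group on C4. The drawing pairs these ends in a definite way: C6 meets the carbon with the isobutyl group, and C8 meets the carbon with the trifluoromethyl group. C6-C1 and C8-C4 are the two new bonds. C6-C8 drops to a single bond, and C4-C1 is drawn double in the product. C8 keeps its oxygen, and both chlorine atoms stay on C6. The product holds a ring of four carbon atoms.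

As drawn, from left to right, this step is a [2+2] cycloaddition of a ketene with an alkyne to a cyclobutenone.

How high is the barrier of this step? Which number does it take as the kind of energy changes? And what becomes of that number when the count starts at the complex of the two partners?

The level is ωB97M-V/def2-TZVP//B3LYP-D3(BJ)/def2-SVP in the gas phase, the energies are given in electronic energy and a barrier is counted from the separated molecules, unless something else is named. In the calculation, the step has a barrier that comes to 15.0 kcal/mol in electronic energy above the separated molecules at ωB97M-V/def2-TZVP//B3LYP-D3(BJ)/def2-SVP in the gas phase.

Zero-point energy is the vibrational energy that a molecule keeps even at absolute zero. Its inclusion gives the step a barrier that comes to 15.0 kcal/mol in electronic energy with zero-point energy above the separated molecules at ωB97M-V/def2-TZVP//B3LYP-D3(BJ)/def2-SVP in the gas phase. Going from electronic energy to electronic energy with zero-point energy at B3LYP-D3(BJ)/def2-SVP in the gas phase moves the barrier, counted from the separated molecules, by 0.0 kcal/mol: the two values count as about the same. Enthalpy comes next, with a barrier that comes to 14.9 kcal/mol in enthalpy above the separated molecules at ωB97M-V/def2-TZVP//B3LYP-D3(BJ)/def2-SVP in the gas phase. Going from electronic energy to enthalpy at B3LYP-D3(BJ)/def2-SVP in the gas phase moves the barrier, counted from the separated molecules, by 0.1 kcal/mol: the two values count as about the same. The step then shows a barrier that comes to 27.4 kcal/mol in free energy (harmonic, 1 atm) above the separated molecules at ωB97M-V/def2-TZVP//B3LYP-D3(BJ)/def2-SVP in the gas phase. Going from electronic energy to free energy (harmonic, 1 atm) at B3LYP-D3(BJ)/def2-SVP in the gas phase raises the barrier, counted from the separated molecules, by 12.4 kcal/mol. The treatment of the low modes is the next choice, and it brings a barrier that comes to 28.7 kcal/mol in free energy (low modes after Grimme, 1 atm) above the separated molecules at ωB97M-V/def2-TZVP//B3LYP-D3(BJ)/def2-SVP in the gas phase. Going from electronic energy to free energy (low modes after Grimme, 1 atm) at B3LYP-D3(BJ)/def2-SVP in the gas phase raises the barrier, counted from the separated molecules, by 13.7 kcal/mol. The standard state is the final choice, and here the step has a barrier that comes to 25.5 kcal/mol in free energy (harmonic, 1 M) above the separated molecules at ωB97M-V/def2-TZVP//B3LYP-D3(BJ)/def2-SVP in the gas phase. Going from electronic energy to free energy (harmonic, 1 M) at B3LYP-D3(BJ)/def2-SVP in the gas phase raises the barrier, counted from the separated molecules, by 10.5 kcal/mol. With both choices made, the step has a barrier that comes to 26.8 kcal/mol in free energy (low modes after Grimme, 1 M) above the separated molecules at ωB97M-V/def2-TZVP//B3LYP-D3(BJ)/def2-SVP in the gas phase. Going from electronic energy to free energy (low modes after Grimme, 1 M) at B3LYP-D3(BJ)/def2-SVP in the gas phase raises the barrier, counted from the separated molecules, by 11.8 kcal/mol.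

The separated molecules are one zero of the count, and the complex that they form is another. The same saddle point then shows a barrier that comes to 20.4 kcal/mol in electronic energy above the complex of the two partners at ωB97M-V/def2-TZVP//B3LYP-D3(BJ)/def2-SVP in the gas phase. Carried over to free energy, the count shows a barrier that comes to 20.4 kcal/mol in free energy (low modes after Grimme, 1 atm) above the complex of the two partners at ωB97M-V/def2-TZVP//B3LYP-D3(BJ)/def2-SVP in the gas phase.

How far apart do the two zeros lie? Counted from the complex of the two partners the barrier in electronic energy at B3LYP-D3(BJ)/def2-SVP in the gas phase is 8.7 kcal/mol higher than counted from the separated molecules. Keep basis-set superposition in mind: with a double-zeta basis, partners that sit close use each other's basis functions, so the complex and the saddle point both come out a few kcal/mol too low relative to the separated molecules.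

The path shows a -53.2 kcal/mol reaction energy in electronic energy between the minima at the two ends of the path at B3LYP-D3(BJ)/def2-SVP in the gas phase. The step has a -52.7 kcal/mol reaction energy in electronic energy between the minima at the two ends of the path at ωB97M-V/def2-TZVP//B3LYP-D3(BJ)/def2-SVP in the gas phase.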